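`c1coc([C:6]2=[CH:8][CH2:3][CH2:5]2)c1>>c1coc([C:6]([CH:8]=[CH2:3])=[CH2:5])c1`

`c1coc([C:6]2=[CH:8][CH2:3][CH2:5]2)n1>>c1coc([C:6]([CH:8]=[CH2:3])=[CH2:5])n1`

One class holds both reactions shown: taken from left to right as drawn, either one is an electrocyclic ring opening of a cyclobutene.

The one change between the two reactions is the group on C6: the 2-furyl member carries a 2-furyl group there, the oxazol-2-yl member an oxazol-2-yl group, whose ring has a nitrogen atom in place of a ring carbon and its hydrogen. On the left-hand side of each member stands a cyclobutene, on the right-hand side an open-chain diene. The ring bond C5-C3 is gone on the right-hand side. C5-C6 and C8-C3 are double bonds there, each single on the left-hand side, and C6-C8, double on the left-hand side, is single on the right-hand side. C5 and C3, ring methylene carbons on the left-hand side, are the chain ends on the right-hand side. On both sides the group sits directly on C6, an atom whose bonds change; the ring position that differs stands next to the group's attachment carbon, one atom away from C6.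

The four reaction energies are computed at B3LYP-D3(BJ)/def2-SVP for the gas phase; the structures of reactants and products were optimised once, at B3LYP-D3(BJ)/def2-SVP, and their harmonic frequencies come from that level too; two reaction energies within 1.0 kcal/mol of each other are too close to call; otherwise the more negative one is named as the lower; both reaction energies are defined alike: the difference between the reactant and the product, each at its lowest located minimum, with the left-hand side subtracted; each free energy is that of ideal gases at 1 atm and 298.15 K. The 2-furyl member has a reaction energy of -6.2 kcal/mol in electronic energy, the oxazol-2-yl member one of -8.1 kcal/mol: the oxazol-2-yl member is lower in reaction energy by 1.9 kcal/mol. In free energy the reaction energy of the 2-furyl member is -7.2 kcal/mol and that of the oxazol-2-yl member -9.1 kcal/mol; the oxazol-2-yl member's reaction energy is the lower of the two, by 1.9 kcal/mol. On paper, the oxazol-2-yl member's reaction forwards and the 2-furyl member's backwards add up to an exchange, whose energy is the oxazol-2-yl member's reaction energy less the 2-furyl member's. The step from electronic energy to free energy changes the reaction energy of the 2-furyl member by -1.0 kcal/mol and that of the oxazol-2-yl member by -1.0 kcal/mol: the difference stays at -1.9 kcal/mol, the same to the tenth. For this class the count runs over 177 pairs, which draw on 120 reactions: a reaction energy shifts by 1.2 kcal/mol in the median, a difference by 0.4 kcal/mol (sizes only); eight in ten differences change by 0.7 kcal/mol at most; for the 114 pairs that can be ranked in electronic energy, the ranking in free energy is the same in 108, reversed in none and too close to call in 6; that count includes this pair. Given a further pair from this class, the difference in electronic energy is kept as the estimate in free energy, with 0.7 kcal/mol either way covering eight cases out of ten; the lower member stays the lower in 108 of 114 pairs that can be ranked; single reaction energies are shifted at least twice as much, 1.2 kcal/mol against 0.4 kcal/mol in the median; the counts compare one setting with the other and give no verdict on the harmonic treatment. The rule holds exactly here: the difference is the same to the tenth at both settings; and the oxazol-2-yl member keeps the lower reaction energy from electronic energy to free energy.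

How often such an estimate holds was counted on some computed cases of the class; for further cases it may hold less often.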